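Let us draw the starting pair on the board: `C/[CH:7]=[N+:8](/C)[O-:6]` and `CC(=O)OC[C:3]#[C:4]C`. In the molecule that holds N8, C7 carries a hydrogen and a methyl group and is double-bonded to N8; N8 carries a methyl group and O6, with a formal plus charge on N8 and a formal minus charge on O6. Read along that chain, we have a three-atom unit with C7 and O6 as its two ends. In the other molecule, C3 and C4 share a triple bond. C4 carries a methyl group, and C3 carries the methylene that links it to the ester group.

Two ends meet two carbons, and there are two ways to pair them. That pairing is what differs between our paths. Path 2 is `C/[CH:7]=[N+:8](/C)[O-:6].CC(=O)OC[C:3]#[C:4]C>>CC(=O)OC[C:3]1=[C:4](C)[O:6][N:8](C)[C@@H:7]1C`: C7-C3 forms and O6-C4 forms. Path 1 leads to `CC(=O)OC[C:3]1=[C:4](C)[C@@H:7](C)[N:8](C)[O:6]1`: here C7-C4 forms and O6-C3 forms. The oxygen ends up bonded to the methyl-bearing carbon on path 2 and to the methylene-bearing carbon on path 1. In either product, C7-N8 drops to a single bond, and C3, C4, C7, N8 and O6 make up a five-membered ring with a double bond between C3 and C4.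

What do we want to know? How long are the new bonds at each transition state? How high is each barrier? Where along its path does each saddle point stand, and what do the two products come to in energy?

Each transition state holds the reacting atoms in a ring of five atoms. The calculation gives us lengths of 2.21 Å for C7-C3 and 2.13 Å for O6-C4 at the transition state of path 2. Its rival shows lengths of 2.17 Å for C7-C4 and 2.14 Å for O6-C3 at the transition state of path 1.

Now the energies, and a word on how we count them: the setting, unless another is named: electronic energy, ωB97M-V/def2-TZVP//B3LYP-D3(BJ)/def2-SVP, the gas phase, with a barrier measured from the separated molecules. With that settled, we put the two saddle points side by side: the barrier in electronic energy above the separated molecules at ωB97M-V/def2-TZVP//B3LYP-D3(BJ)/def2-SVP in the gas phase on path 2, 13.5 kcal/mol, and that on path 1, 14.4 kcal/mol, are about the same. As a gap, the barrier in electronic energy above the separated molecules at ωB97M-V/def2-TZVP//B3LYP-D3(BJ)/def2-SVP in the gas phase of path 1 and that of path 2 lie 0.9 kcal/mol apart, which counts as about the same. Do we name a winner? Path 2 and path 1 lie too close to name a winner.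

What about the two structures themselves? We need one term for how far the bonds have come: by bond order is meant the Wiberg bond order in the IAO basis, at B3LYP-D3(BJ)/def2-SVP. In those terms, the two paths are about the same in the mean share of their change in bond order that the two forming bonds have made and the synchronicity, all at the transition state. Placed along the path, the transition state is early in both paths.

Next, the products: the reaction energy in electronic energy between the separate, relaxed molecules of the two sides at ωB97M-V/def2-TZVP//B3LYP-D3(BJ)/def2-SVP in the gas phase on path 1, -49.0 kcal/mol, is higher than that on path 2, -52.8 kcal/mol. The method that supplied the geometries has its barriers too: the barrier in electronic energy above the separated molecules at B3LYP-D3(BJ)/def2-SVP in the gas phase on path 2, 8.2 kcal/mol, and that on path 1, 8.8 kcal/mol, are about the same.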